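`C/[N:1]=[N+:9](\C)[N-:4]C(=O)C(F)(F)F.C[CH:8]=[CH2:6]>>C[N:1]1[N:9](C)[N:4](C(=O)C(F)(F)F)[C@@H:8](C)[CH2:6]1`

`COC(=O)C[N-:4]/[N+:9](C)=[N:1]/C.C[CH:8]=[CH2:6]>>COC(=O)C[N:4]1[N:9](C)[N:1](C)[CH2:6][C@@H:8]1C`

One class holds both reactions shown: taken from left to right as drawn, either one is a 1,3-dipolar cycloaddition of an azimine to an alkene.

Both members share one alkene, with a methyl group on C8 and a methylene end at C6, and one azimine chain of N1, N9 and N4, with a methyl group on N1 and another on N9. On the left-hand side of each reaction stand two separate molecules: the azimine, drawn with the double bond N1-N9, a positive formal charge on N9 and a negative one on N4, and the alkene, with its double bond C6-C8. On the right-hand side stands one molecule, a saturated ring of five atoms, N1, N9, N4, C8 and C6, and the formal charges are gone. Two bonds form: N1-C6 and N4-C8. N1-N9 drops to a single bond, and C6-C8 drops to a single bond. The one group that is changed stands on N4, an atom whose bonds change, on both sides: on the left at the end of the chain that bears the negative charge, on the right on the ring atom joined to C8 and N9. In the trifluoroacetyl member N4 carries a carbonyl carbon directly, and that carbon bears the trifluoromethyl group. In the (methoxycarbonyl)methyl member N4 carries a methylene carbon, and that carbon bears the ester group, with its carbonyl carbon two bonds from N4.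

Neither the kind of energy nor the level changes: each number is an electronic reaction energy at B3LYP-D3(BJ)/def2-SVP; lower means more negative or less positive, and a lower member is named only where the two differ by more than 1.0 kcal/mol; both reaction energies are defined alike: the difference between the separate, relaxed molecules of the two sides, with the left-hand side subtracted; the structures of reactants and products were optimised once, in the gas phase, and both media use them. In the gas phase the reaction energy of the trifluoroacetyl member is -49.9 kcal/mol and that of the (methoxycarbonyl)methyl member -32.5 kcal/mol: the trifluoroacetyl member is lower in reaction energy by 17.4 kcal/mol. Taken in a conductor-like polarizable continuum model of toluene, the reaction energy is -46.2 kcal/mol in the trifluoroacetyl member's case and -30.3 kcal/mol in the (methoxycarbonyl)methyl member's; the difference comes to 15.9 kcal/mol, and the lower value belongs to the trifluoroacetyl member. On paper, the (methoxycarbonyl)methyl member's reaction forwards and the trifluoroacetyl member's backwards add up to an exchange, whose energy is the (methoxycarbonyl)methyl member's reaction energy less the trifluoroacetyl member's. Between the gas phase and the conductor-like model of toluene the shifts in reaction energy are +3.7 kcal/mol for the trifluoroacetyl member, +2.2 kcal/mol for the (methoxycarbonyl)methyl member; the difference between the two changes by 1.5 kcal/mol, from +17.4 kcal/mol to +15.9 kcal/mol. In this class, where 300 pairs of 222 reactions are counted, signs aside, the median is 3.3 kcal/mol for a reaction energy's shift and 0.5 kcal/mol for a difference's change, and 0.9 kcal/mol bounds the change in eight pairs out of ten; ranking is possible in the gas phase for 235 pairs: in the conductor-like model of toluene the ranking comes out the same in 218, opposite in none, too close to call in 17; the pairs counted for the class include this pair. Given a further pair from this class, the difference in the gas phase serves as the estimate in the conductor-like model of toluene, to within 0.9 kcal/mol eight times out of ten; of the 235 ranked pairs the ranking survives in 218; a difference changes by 0.5 kcal/mol in the median, a reaction energy on its own shifts by 3.3 kcal/mol: at least twice as much; whether the continuum model is right in itself, these counts do not say. For this pair the rule is off by 1.5 kcal/mol, a miss outside the 0.9 kcal/mol that covers eight pairs in ten; the ranking is the same both times: the trifluoroacetyl member lies lower in the gas phase and in the conductor-like model of toluene.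

How often such an estimate holds was counted on some computed cases of the class; for further cases it may hold less often.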